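At the reactant end of the path, before any bond has started to change, the complex holds two partners, `C/[N:3]=[N+:1](\C)[N-:2]C(C)=O` and `C[C:9]#[C:5]C`. The first partner is a chain of three nitrogen atoms. N2 at one end carries the acetyl group and a formal negative charge; N1 in the middle carries a methyl group and a formal positive charge; N3 at the other end carries a methyl group and is joined to N1 by a double bond. The second partner has a triple bond between C9 and C5, and each of these two carbon atoms carries a methyl group. The product, `CC(=O)[N:2]1[C:5](C)=[C:9](C)[N:3](C)[N:1]1C`, contains a five-membered ring that runs N2, N1, N3, C9, C5 and back to N2, and it bears no formal charges. Setting the drawings side by side gives the changes. N3-C9 forms and N2-C5 forms, and these two new bonds close the ring. C9-C5 drops to a double bond, and N3-N1 drops to a single bond. N1-N2 is a single bond in both drawings.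

Three questions stay open. How high is the barrier on the way from the complex to the product? Where on the path does the transition state lie? And do N3-C9 and N2-C5 change together, or one after the other?

The answers come from following the reaction from the reactant end to the product end. What follows is electronic energy at B3LYP-D3(BJ)/def2-SVP in the gas phase wherever nothing else is named, with each barrier counted from the complex of the two partners. The bond orders are of Wiberg's kind, in the IAO basis. The atom pairs to watch are N3 with C9 and N2 with C5, which end up bonded in the ring. Look at these two pairs on the climb. 26% into the stretch of the path in which the bonds change, the electronic energy at B3LYP-D3(BJ)/def2-SVP in the gas phase stands at 14.1 kcal/mol above the complex of the two partners; N3-C9 is 2.32 Å long (bond order 0.19), N2-C5 is 2.36 Å long (0.16).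

The next thing to look at is the top of the climb. For this transition state the calculation finds a barrier in electronic energy above the complex of the two partners at B3LYP-D3(BJ)/def2-SVP in the gas phase that comes to 15.7 kcal/mol. Beside it stands a barrier in electronic energy above the complex of the two partners at ωB97M-V/def2-TZVP//B3LYP-D3(BJ)/def2-SVP in the gas phase that comes to 19.1 kcal/mol. As for its place, the transition state comes at 38% of the stretch of the path in which the bonds change. Judged by how far the bond changes have come, the transition state is early.

What, then, do the two new bonds do relative to each other? Along the path N3-C9 and N2-C5 change together. Each of them also has a midpoint of its change on the path. N3-C9 is half changed at 53% of the stretch of the path in which the bonds change, and N2-C5 is half changed at 55% of that stretch. The path runs in one stage.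

The remaining place to look is the product end, where the ring is closed and the formal charges are gone. 99% into the stretch of the path in which the bonds change, the electronic energy at B3LYP-D3(BJ)/def2-SVP in the gas phase stands at 35.4 kcal/mol below the complex of the two partners; N3-C9 is 1.48 Å long (bond order 1.02), N2-C5 is 1.54 Å long (0.91).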